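With `C=C[N:3]=[N+:6]=[N-:8].CO[C:7](C)=[CH2:9]>>C=C[N:3]1[N:6]=[N:8][C@@:7](C)(OC)[CH2:9]1` on the board, the forecaster reasoned that the methoxy group would polarize the carbon-carbon double bond. The step drawn here, read from left to right, is a 1,3-dipolar cycloaddition of an azide to an alkene. Partner A is `C=C[N:3]=[N+:6]=[N-:8]`, which bears N3, N6 and N8, and partner B is `[CH2:9]=[C:7](C)OC`, which bears C7 and C9. Let us read the drawing slowly. N3 carries the vinyl group, and the chain of three nitrogens runs from N3 through N6 to N8. In partner B, C7 carries the methyl and methoxy groups, and C9 is the methylene end. Two bonds form, N3-C9 and N8-C7, and a ring of five atoms closes, with C7 as a fully substituted carbon.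

The forecaster expected C9 to be the nucleophilic carbon and C7 to be the carbon best able to bear positive charge. It reasoned that N8 would be the electrophilic site of the azide and N3 its nucleophilic site. To the forecaster, the drawn connection would therefore pair the nucleophilic carbon with the less electrophilic nitrogen. That mismatch should push the barrier up, and a new bond at the fully substituted C7 should add to it. The forecaster concluded that the barrier would land above what a well matched pairing would show. On the lengths, the forecaster expected N3-C9 at the methylene end to be the shorter forming bond at the transition state. N8-C7 should stay clearly longer at the fully substituted carbon. The forecaster assumed that a step releasing energy against a real barrier would place its transition state near the middle of the path.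

Now we turn to the computed structures. The optimised saddle point has a single imaginary frequency of 373i cm-1. Take N3-C9 on the board: the structure has N3-C9 at 2.14 Å at the transition state. The forecast of 2.10 Å for N3-C9 came out 0.04 Å too short, which counts as a hit. Now the other forming bond, where we read N8-C7 at 2.20 Å. The forecast of 2.45 Å for N8-C7 came out 0.25 Å too long. The ring bonds of the product give us a yardstick, with N3-C9 at 1.46 Å at the product end of the path and N8-C7 at 1.50 Å.

A note on terms for the board: bond orders are Wiberg bond orders in the IAO basis and charges are IAO charges, at B3LYP-D3(BJ)/def2-SVP. The new bonds stand at N3-C9 with a bond order of 0.33 at the transition state and N8-C7 with a bond order of 0.31. Along the azide chain and the alkene we read N3-N6 with a bond order of 1.38, N6-N8 with a bond order of 2.08 and C9-C7 with a bond order of 1.47. The two forming bonds have made 34% of their change in bond order on average. We also write down a synchronicity of 0.98 at the transition state. The blind forecast that the transition state would be central does not hold: this is an early transition state. Along the path the bonds change in one stage. Along the path N3-C9 and N8-C7 change together.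

What does this geometry cost? Here the bookkeeping for energies comes in: unless something else is named, barriers are counted from the complex of the two partners and given in electronic energy, in the gas phase, at ωB97M-V/def2-TZVP//B3LYP-D3(BJ)/def2-SVP. The 23.4 kcal/mol of electronic energy to distort partner A, the 12.8 kcal/mol of electronic energy to distort partner B and the electronic interaction energy of -15.9 kcal/mol between them add up to the barrier of 20.3 kcal/mol in electronic energy above the separated molecules at B3LYP-D3(BJ)/def2-SVP in the gas phase. Between the frontier orbitals of the two partners, the gap from the HOMO of partner B to the LUMO of partner A at B3LYP-D3(BJ)/def2-SVP, 4.9 eV, is smaller than the gap from the HOMO of partner A to the LUMO of partner B at B3LYP-D3(BJ)/def2-SVP, 7.5 eV. For the whole step, the path ends with a reaction energy of -27.4 kcal/mol in electronic energy between the minima at the two ends of the path at ωB97M-V/def2-TZVP//B3LYP-D3(BJ)/def2-SVP in the gas phase. Last, the height of the climb: the calculation gives a barrier that comes to 27.1 kcal/mol in electronic energy above the complex of the two partners at ωB97M-V/def2-TZVP//B3LYP-D3(BJ)/def2-SVP in the gas phase. The blind forecast of 24.0 kcal/mol for the barrier in electronic energy above the complex of the two partners at ωB97M-V/def2-TZVP//B3LYP-D3(BJ)/def2-SVP in the gas phase came out 3.1 kcal/mol too low.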